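How high is the barrier for this step, and how long are the two changing bonds at the transition state?

Let us begin with a forecaster who could see the drawn structures and the bonds that change, and who could see no number from the calculation. The reaction is `c1ccc(cc1)[C@H](C(OC)=O)Sc1nc(n[c:6]([Cl:4])n1)Nc1ccc(Cc2ccccc2)cc1.C[S-:8]>>[S:8](C)[c:6]1nc(S[C@@H](C(OC)=O)c2ccccc2)nc(Nc2ccc(Cc3ccccc3)cc2)n1.[Cl-:4]`. In kind, the step is an attack by an anionic nucleophile at an aromatic carbon that bears a halogen. The central ring of the substrate has six atoms, three carbons and three nitrogens. One ring carbon bears the sulfur of the ester side chain, another bears an amino nitrogen, and the third, C6, bears Cl4. The negative charge of the methanethiolate stands on S8. Between the two sides of the equation, C6-S8 forms and C6-Cl4 breaks.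

The forecaster reasoned that C6 would be strongly activated between two ring nitrogens that could take up the incoming charge. The forecaster judged that addition of the sulfur would be the costly part and that chloride loss would come once the ring had absorbed the charge. The forecaster therefore expected C6-S8 to be well developed at the saddle point and C6-Cl4 to be stretched only moderately. The forecaster thought the addition itself would cost little on so activated a ring. It reasoned that the thiolate would first bind tightly to the substrate and would have to give up part of that binding to reach C6.

Now for the energies. Behind the energies and coordinates stands OrbMol v2, a neural network potential. Gas-phase electronic energy is meant, counted from the complex of both partners, where nothing else is named. The step comes out with a 4.9 kcal/mol barrier, and the blind forecast of 10.0 kcal/mol for the barrier was 5.1 kcal/mol too high. The overall balance of the step is a -45.6 kcal/mol reaction energy between the path's two minima, where the products lie together as one complex. The barrier belongs to one starting conformer.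

Geometry comes next, and one convention belongs here: the charges and the Wiberg bond orders stem from GFN2-xTB. Take the forming bond. The product has C6-S8 at 1.75 Å at the product end. Set against it, the calculation yields C6-S8 measuring 2.85 Å at the transition state, and the guess of 2.25 Å for C6-S8 turned out 0.60 Å too short. That same structure also carries C6-S8 with a bond order of 0.24.

The bond that breaks remains to be examined. The reactant has a C6-Cl4 distance of 1.74 Å at the path's start. For the saddle point, the computed structure carries C6-Cl4 with a bond order of 0.96 in the transition structure. Its geometry gives C6-Cl4 of length 1.73 Å at the transition state, and the forecast of 1.95 Å for C6-Cl4 turned out 0.22 Å too long. The potential aims to copy ωB97M-V/def2-TZVPD. To agree with DFT on like steps, the energy of the saddle point was lowered by three tenths of a kcal/mol.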